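`CC(C)[C:3]1=[C:4](C)[CH2:9][O:5][C:2](=O)[CH2:7]1`

Let us look at what is on the board and take it atom by atom. The reactant is a six-membered ring. Going round it from C3 we meet C4, C9, O5, C2, C7 and then C3 again. C3 carries an isopropyl group and C4 carries a methyl group, and these two atoms share the one carbon-carbon double bond of the ring. Each of them has a methylene neighbour in the ring: C7 stands next to C3, and C9 stands next to C4. From there the two sides differ. C7 is bonded to the carbonyl carbon C2, while C9 is bonded to the ring oxygen O5. C2 and O5 are bonded to each other, so the ester group lies inside the ring and bridges the two methylene carbons. We write the step out: `CC(C)[C:3]1=[C:4](C)[CH2:9][O:5][C:2](=O)[CH2:7]1>>CC(C)[C:3]([C:4](C)=[CH2:9])=[CH2:7].O=[C:2]=[O:5]`. As drawn, from left to right, this step is a retro-hetero-Diels-Alder loss of carbon dioxide from a 3,6-dihydro-2-pyranone to a diene.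

Now we compare the two sides of the arrow. On the right stand a diene, which keeps the isopropyl group on C3 and the methyl group on C4, and carbon dioxide, which holds C2, O5 and the carbonyl oxygen. Two bonds break, C7-C2 and C9-O5. C7-C3 rises to a double bond and C4-C9 rises to a double bond. O5-C2 rises to a double bond as well, and C3-C4 drops to a single bond. C7 and C9 become the two methylene ends of the diene.

What could be said from these drawings alone? The forecaster reasoned that breaking C7-C2 and C9-O5 would let the pi system shift outward. It concluded that the path would pass through one cyclic transition state with no intermediate, in a single stage. The two breaking bonds should differ. The forecaster argued that the allylic bond C9-O5 would be the weaker and more polarizable of the two. Stretching it should be assisted by the ester oxygen taking on carboxylate character. C7-C2 was thought to be the stronger bond, and it should resist lengthening until the conjugation of the diene could reward it. The forecaster concluded that C9-O5 would change before C7-C2. The forecaster reasoned that forming stable carbon dioxide would leave the overall electronic energy near neutral or favourable, and it inferred a transition state near the middle of the path. The forecaster also guessed a height for the barrier from the type of fragmentation.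

So we have three things to ask of the path: how the breaking bonds move, where the top lies and how high it is. Now we walk along it. Here barriers are counted from the minimum at the reactant end of the path; unless something else is named they are given in electronic energy, in the gas phase, at B3LYP-D3(BJ)/def2-SVP. For the two breaking bonds, which we keep on the board as we go, by bond order is meant the Wiberg bond order in the IAO basis, by charge the IAO charge.

How many stages does the path have? The blind forecast that the path would run in one stage holds: the path has a single stage.

What do the two breaking bonds look like around the top of the climb? At 51% of the stretch of the path in which the bonds change the electronic energy at B3LYP-D3(BJ)/def2-SVP in the gas phase is 38.7 kcal/mol above the minimum at the reactant end of the path, with C7-C2 at 1.72 Å (bond order 0.67), C9-O5 at 2.22 Å (0.28). Where exactly does the saddle point stand? The transition state comes at 52% of the stretch of the path in which the bonds change. The blind forecast that the transition state would be central holds: judged by how far the bond changes have come, the transition state is central.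

And how high is the saddle point? The climb comes out as a 38.6 kcal/mol barrier in electronic energy above the minimum at the reactant end of the path at B3LYP-D3(BJ)/def2-SVP in the gas phase, and right beside it stands a 43.9 kcal/mol barrier in electronic energy above the minimum at the reactant end of the path at ωB97M-V/def2-TZVP//B3LYP-D3(BJ)/def2-SVP in the gas phase. On the height itself, the blind forecast of 38.0 kcal/mol for the barrier in electronic energy above the minimum at the reactant end of the path at B3LYP-D3(BJ)/def2-SVP in the gas phase was 0.6 kcal/mol too low, which counts as a hit.

Do the two bonds change together or one after the other? C9-O5 reaches half of its change at 38% of the stretch of the path in which the bonds change, and C7-C2 reaches half of its change at 63% of that stretch. As to the sequence, the blind forecast that C9-O5 would change before C7-C2 along the path holds: along the path C9-O5 changes before C7-C2. At the transition state, C9-O5 is further along than C7-C2.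

Now we move on along the path and look at what remains of the same two bonds. At 96% of the stretch of the path in which the bonds change the electronic energy at B3LYP-D3(BJ)/def2-SVP in the gas phase is 20.0 kcal/mol above the minimum at the reactant end of the path, with C7-C2 at 2.30 Å (bond order 0.11), C9-O5 at 2.54 Å (0.02). The point at 96% of that stretch is not the path's end: its energy stands 19.3 kcal/mol above the minimum at the product end of the path. The calculation gives a 0.7 kcal/mol reaction energy in electronic energy between the minima at the two ends of the path at B3LYP-D3(BJ)/def2-SVP in the gas phase.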